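Notes to self on this one, drawing first: `CO[C:6]([CH:3]=[CH2:2])=[CH2:9].CC/[CH:1]=[N:5]/C>>CC[C@@H:1]1[CH2:9][C:6](OC)=[CH:3][CH2:2][N:5]1C`. C6 carries the methoxy group and is bonded to the methylene end C9 and to C3, whose neighbour C2 is the other methylene end. In the other molecule, C1 bears the ethyl group and a hydrogen, and N5 bears a methyl group. C9-C1 and C2-N5 are the new bonds. C6-C3 rises to a double bond, while C9-C6, C3-C2 and C1-N5 each drop to a single bond. The product ring has six atoms: C1, C9, C6, C3, C2 and N5.

The step drawn here, read from left to right, is a hetero-Diels-Alder reaction of a diene with a heterodienophile.

The forecaster reasoned that the methoxy group on C6 would make the diene electron-rich. It reasoned that an imine with only alkyl groups on carbon and nitrogen would be a reluctant partner even so. It expected a barrier above that of an activated imine. The forecaster reasoned that trading pi bonds for new sigma bonds in a six-membered ring should run strongly downhill in electronic energy. It mistakenly thought a carbon-nitrogen pi bond somewhat weaker to lose than a carbon-carbon one, when by the usual bond energies the carbon-nitrogen one costs more to lose, and it expected the methoxy conjugation to stay.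

Now for energies. Unless something else is named, an energy here is an electronic energy at ωB97M-V/def2-TZVP on geometries from B3LYP-D3(BJ)/def2-SVP in the gas phase and a barrier is counted from the separated molecules. The transition state of this step is exo, with the reacting atoms in a ring of six. The calculation has a barrier that comes to 25.6 kcal/mol in electronic energy above the separated molecules at ωB97M-V/def2-TZVP//B3LYP-D3(BJ)/def2-SVP in the gas phase. On that climb, the blind forecast of 27.0 kcal/mol for the barrier in electronic energy above the separated molecules at ωB97M-V/def2-TZVP//B3LYP-D3(BJ)/def2-SVP in the gas phase came out 1.4 kcal/mol too high, which counts as a hit.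

From this bare electronic value, I go through the kinds of energy one at a time. Zero-point energy brings a barrier that comes to 27.5 kcal/mol in electronic energy with zero-point energy above the separated molecules at ωB97M-V/def2-TZVP//B3LYP-D3(BJ)/def2-SVP in the gas phase. Then comes a barrier that comes to 26.6 kcal/mol in enthalpy above the separated molecules at ωB97M-V/def2-TZVP//B3LYP-D3(BJ)/def2-SVP in the gas phase. Harmonic free energy gives a barrier that comes to 40.6 kcal/mol in free energy (harmonic, 1 atm) above the separated molecules at ωB97M-V/def2-TZVP//B3LYP-D3(BJ)/def2-SVP in the gas phase. Grimme's treatment of low modes places each vibration's entropy between that of a harmonic oscillator and that of a free rotor, closer to the rotor the softer the vibration, while zero-point energy and enthalpy stay harmonic. That treatment gives a barrier that comes to 41.2 kcal/mol in free energy (low modes after Grimme, 1 atm) above the separated molecules at ωB97M-V/def2-TZVP//B3LYP-D3(BJ)/def2-SVP in the gas phase. Switching the standard state, the harmonic treatment gives a barrier that comes to 38.7 kcal/mol in free energy (harmonic, 1 M) above the separated molecules at ωB97M-V/def2-TZVP//B3LYP-D3(BJ)/def2-SVP in the gas phase. The low-mode treatment then gives a barrier that comes to 39.3 kcal/mol in free energy (low modes after Grimme, 1 M) above the separated molecules at ωB97M-V/def2-TZVP//B3LYP-D3(BJ)/def2-SVP in the gas phase.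

So far every barrier starts from the separated molecules. The other zero is the complex of the two partners. From there the count gives a barrier that comes to 26.9 kcal/mol in electronic energy above the complex of the two partners at ωB97M-V/def2-TZVP//B3LYP-D3(BJ)/def2-SVP in the gas phase. The same zero in free energy has a barrier that comes to 32.5 kcal/mol in free energy (harmonic, 1 M) above the complex of the two partners at ωB97M-V/def2-TZVP//B3LYP-D3(BJ)/def2-SVP in the gas phase. Counted from the complex of the two partners the barrier in electronic energy at B3LYP-D3(BJ)/def2-SVP in the gas phase is 1.7 kcal/mol higher than counted from the separated molecules. Keep basis-set superposition in mind: with a double-zeta basis, partners that sit close use each other's basis functions, so the complex and the saddle point both come out a few kcal/mol too low relative to the separated molecules.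

The step ends with a reaction energy that comes to -32.5 kcal/mol in electronic energy between the separate, relaxed molecules of the two sides at ωB97M-V/def2-TZVP//B3LYP-D3(BJ)/def2-SVP in the gas phase. The blind forecast of -29.0 kcal/mol for the reaction energy in electronic energy between the separate, relaxed molecules of the two sides at ωB97M-V/def2-TZVP//B3LYP-D3(BJ)/def2-SVP in the gas phase came out 3.5 kcal/mol too high. The path itself has a reaction energy that comes to -21.3 kcal/mol in electronic energy between the minima at the two ends of the path at ωB97M-V/def2-TZVP//B3LYP-D3(BJ)/def2-SVP in the gas phase. Beside it stands a reaction energy that comes to -21.1 kcal/mol in electronic energy between the minima at the two ends of the path at B3LYP-D3(BJ)/def2-SVP in the gas phase.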